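`c1ccn2c(c1)[n:4][c:2](-[c:7]1[c:1]([F:3])ccc[c:9]1[F:6])[c:5]2[NH:8]C1CCCCC1`
`C=CC(=O)N1C[C@@H]2CCOc3c4c(ncnc4[c:12]([F:17])[c:10](-[c:19]4[c:11]([OH:13])ccc[c:14]4[F:18])[c:15]3[Cl:16])N2C[C@H]1C`

The part that moves is a single bond between aromatic rings, C7-C2 in `c1ccn2c(c1)[n:4][c:2](-[c:7]1[c:1]([F:3])ccc[c:9]1[F:6])[c:5]2[NH:8]C1CCCCC1`, case A, and C10-C19 in `C=CC(=O)N1C[C@@H]2CCOc3c4c(ncnc4[c:12]([F:17])[c:10](-[c:19]4[c:11]([OH:13])ccc[c:14]4[F:18])[c:15]3[Cl:16])N2C[C@H]1C`, case B. The step, each time, is a turn about the bond between two aromatic rings, through the plane. Both bonds start from a benzene ring with substituents on its flanking atoms and end on a fused ring system. They part at that far end: in case A, C2 belongs to the imidazole ring of an imidazopyridine, while in case B, C10 belongs to the benzene ring of a quinazoline. OrbMol v2, a neural network potential, gave the structures and energies. Take case A first, where the amine on the fused core carries a cyclohexyl ring and keeps its hydrogen, H8. Next to the axis of case A, C1 bears a fluorine, C9 bears a fluorine, N4 is bare and C5 bears a nitrogen substituent. At the transition state C9 of case A faces N4 and C1 faces C5. Gas-phase electronic energy is meant, and barriers count from the start. The two minima of case A lie 0.0 kcal/mol apart, too little to call one the lower. The turn costs a climb of 7.9 kcal/mol to the saddle point for case A. Each barrier comes from one starting conformer only. At the transition state the twist about C7-C2 of case A comes to 7°; it is about 50° in the form it leaves and about 55° in the form it reaches. At the transition state, where C9 of case A meets N4, F6···N4 is down to 2.56 Å. On the edge where C1 of case A faces C5, the closest contact at the transition state is F3···H8 at 2.00 Å. The angle C7-C2-C5 of case A reads 132° at the transition state, against 126° in the form it leaves and 126° in the form it reaches. Now for the quinazoline drawing, read in the same order. Its core is tied through an ether oxygen and a carbon chain to a piperazine ring, and that ring bears a methyl group and an acryloyl group. Next to the axis of case B, C11 bears a hydroxy group, C14 bears a fluorine, C15 bears a chlorine and C12 bears a fluorine. Going through the plane brings C15 of case B past C14 and C12 past C11. The two minima of case B lie 0.3 kcal/mol apart, too little to call one the lower. Here the turn needs a 38.0 kcal/mol barrier for case B. The twist about C10-C19 of case B moves from about 70° through 6° at the transition state to about 70°. On the edge where C15 of case B faces C14, the closest contact at the transition state is Cl16···F18 at 2.59 Å. Where C12 of case B passes C11, F17···O13 closes to 2.35 Å at the transition state. Now set the cases side by side. From case A to case B the barrier goes up by 30.1 kcal/mol. In the form it leaves C7-C2 of case A is 1.47 Å, at the transition state 1.48 Å, in the form it reaches 1.47 Å. More than the nearest groups differs from molecule to molecule. In the form it leaves C10-C19 of case B is 1.48 Å, at the transition state 1.49 Å, in the form it reaches 1.48 Å. In each molecule one way over the top was computed, and more may exist. In the form it leaves the angle C10-C19-C14 of case B is 121°, at the transition state 125°, in the form it reaches 121°. The potential stands in for ωB97M-V/def2-TZVPD.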